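`COc1ccc([N@@+:6](C)([CH2:7][C:2]#[CH:4])[O-:8])cc1`

We have two bonds to settle on this board, C4-O8 and C7-N6, and the step that holds them runs `COc1ccc([N@@+:6](C)([CH2:7][C:2]#[CH:4])[O-:8])cc1>>COc1ccc([N:6](C)[O:8][CH:4]=[C:2]=[CH2:7])cc1`. Let us read the left side slowly. N6 carries a positive formal charge and O8 a negative one. N6 also bears a methyl group, a benzene ring with a methoxy group opposite the nitrogen, and the methylene carbon C7. From C7 the chain runs on to C2 and ends at C4, the terminal alkyne carbon. Now the right side. C4-O8 is a new bond and C7-N6 is lost. N6 and O8 stay bonded to each other, and neither carries a formal charge any more. C2-C7 rises to a double bond, and C4-C2, drawn triple on the left, is drawn double on the right, so C4, C2 and C7 form an allene. The oxygen arrives at one end of the chain while the nitrogen leaves the other end.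

The step drawn here, read from left to right, is a [2,3] shift of propargylamine N-oxides to O-allenyl hydroxylamines.

The saddle point between these structures and the minima on both sides were optimised at B3LYP-D3(BJ)/def2-SVP, and every other level on our board is a single point on those structures. So two questions stand open. How high is the barrier for this step, and how far does that number differ from level to level? And what does the reaction energy come to at each level where we have it?

Energies are given in electronic energy at B3LYP-D3(BJ)/def2-SVP in the gas phase, unless something else is named, and a barrier is counted from the reactant at its lowest located minimum. For the saddle point on the board, the calculation gives a 13.1 kcal/mol barrier at B3LYP-D3(BJ)/def2-SVP in the gas phase, in electronic energy, above the reactant at its lowest located minimum. For the step as a whole we write down a -23.7 kcal/mol reaction energy at B3LYP-D3(BJ)/def2-SVP in the gas phase, in electronic energy, between the reactant and the product, each at its lowest located minimum.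

We begin the single points with B3LYP/6-31G(d). What do we write beside the saddle point now? The answer is a 14.3 kcal/mol barrier at B3LYP/6-31G(d)//B3LYP-D3(BJ)/def2-SVP in the gas phase, in electronic energy, above the reactant at its lowest located minimum. The line for the two minima carries a -24.6 kcal/mol reaction energy at B3LYP/6-31G(d)//B3LYP-D3(BJ)/def2-SVP in the gas phase, in electronic energy, between the reactant and the product, each at its lowest located minimum. Going from B3LYP-D3(BJ)/def2-SVP to B3LYP/6-31G(d)//B3LYP-D3(BJ)/def2-SVP, in electronic energy in the gas phase, raises the barrier, counted from the reactant at its lowest located minimum, by 1.2 kcal/mol.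

The next functional on the board is in PBE0-D3(BJ)/def2-SVP. Here the saddle point comes out with a 16.2 kcal/mol barrier at PBE0-D3(BJ)/def2-SVP//B3LYP-D3(BJ)/def2-SVP in the gas phase, in electronic energy, above the reactant at its lowest located minimum. The two minima stand at a -23.5 kcal/mol reaction energy at PBE0-D3(BJ)/def2-SVP//B3LYP-D3(BJ)/def2-SVP in the gas phase, in electronic energy, between the reactant and the product, each at its lowest located minimum. Going from B3LYP-D3(BJ)/def2-SVP to PBE0-D3(BJ)/def2-SVP//B3LYP-D3(BJ)/def2-SVP, in electronic energy in the gas phase, raises the barrier, counted from the reactant at its lowest located minimum, by 3.1 kcal/mol.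

Then we change the basis set and write up PBE0-D3(BJ)/def2-TZVP. The saddle point now carries an 18.0 kcal/mol barrier at PBE0-D3(BJ)/def2-TZVP//B3LYP-D3(BJ)/def2-SVP in the gas phase, in electronic energy, above the reactant at its lowest located minimum. For the two minima we note a -19.1 kcal/mol reaction energy at PBE0-D3(BJ)/def2-TZVP//B3LYP-D3(BJ)/def2-SVP in the gas phase, in electronic energy, between the reactant and the product, each at its lowest located minimum. Going from B3LYP-D3(BJ)/def2-SVP to PBE0-D3(BJ)/def2-TZVP//B3LYP-D3(BJ)/def2-SVP, in electronic energy in the gas phase, raises the barrier, counted from the reactant at its lowest located minimum, by 4.9 kcal/mol.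

One column remains open, M06-2X/6-311+G(d,p). In this column the saddle point has a 24.7 kcal/mol barrier at M06-2X/6-311+G(d,p)//B3LYP-D3(BJ)/def2-SVP in the gas phase, in electronic energy, above the reactant at its lowest located minimum. The two minima close the column with a -14.6 kcal/mol reaction energy at M06-2X/6-311+G(d,p)//B3LYP-D3(BJ)/def2-SVP in the gas phase, in electronic energy, between the reactant and the product, each at its lowest located minimum. Going from B3LYP-D3(BJ)/def2-SVP to M06-2X/6-311+G(d,p)//B3LYP-D3(BJ)/def2-SVP, in electronic energy in the gas phase, raises the barrier, counted from the reactant at its lowest located minimum, by 11.6 kcal/mol.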